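Every bond, every ring and every substituent stays as drawn on both sides of this step, and the start and the end share a drawing. Your question was this: which of these molecules pays the cheaper toll at its moving bond? Take `CC(C)n1cc(C(=O)Nc2c[c:8]([F:3])[c:7](-[c:1]3[c:5]4c([NH2:6])ncnc4[nH][cH:10]3)[cH:2]c2F)c(=O)c(-c2ccc(F)cc2)c1`, compound P, and set beside it `Cc1cc(O)ccc1-c1c2nc[cH:16][c:12](-[c:18]3[cH:14]cc(F)c[c:15]3[F:11])[c:13]2cc[n+]1[O-]`, compound Q. The step, each time, is a rotation about the bond linking two aromatic rings, by way of the flat form. Here is what the drawings share: at each moving bond a benzene ring carrying fluorine is joined to a fused pair of aromatic rings. Here is where they part: in compound P, C7-C1 reaches the five-membered ring of a pyrrole fused to a pyrimidine, whereas in compound Q, C18-C12 reaches a six-membered ring, and each ring of that fused pair holds a nitrogen. The far ends differ too: compound P carries an amide leading to a pyridone with an isopropyl group on its nitrogen and a fluorophenyl group beside the carbonyl, and compound Q carries a hydroxyphenyl group with a methyl on it, plus a ring nitrogen bearing an oxygen. The origin of both geometries and energies is OrbMol v2, which is a neural network potential. Start with compound P and read the rim of its moving bond atom by atom. Of the four atoms beside the axis of compound P, C5 belongs to a fused ring, C10 bears a hydrogen, C8 bears a fluorine and C2 bears a hydrogen. In the flat form of compound P C8 lines up with C10, and C2 with C5. The zero is the starting minimum, with gas-phase electronic energy. The passage then climbs over a saddle point 8.9 kcal/mol above the start for compound P. One starting conformer of each molecule was followed. Now take the geometry of that crossing. At the transition state the twist of one ring against the other of compound P comes to 20°; it is about 45° in the form it leaves and about 45° in the form it reaches. At the transition state the torsion angle C8-C7-C1-C5 of compound P comes to 157°. Look next at the contacts along its edges. Where C8 of compound P passes C10, the nearest approach is F3···H10 at 2.15 Å. On the edge where C2 of compound P faces C5, the closest contact at the saddle point is H2···H6 at 1.75 Å. C7-C1 of compound P reads 1.48 Å at the saddle point, against 1.47 Å in the form it leaves and 1.47 Å in the form it reaches. The angle C7-C1-C5 of compound P is 128° in the form it leaves, 132° at the saddle and 128° in the form it reaches. The end minus the start of compound P is 0.0 kcal/mol, too little to call one the lower. The potential approximates ωB97M-V/def2-TZVPD. Turn now to compound Q, where the benzene ring meets the fused pair at C12. Of the four atoms beside the axis of compound Q, C14 bears a hydrogen, C15 bears a fluorine, C16 bears a hydrogen and C13 belongs to a fused ring. At the transition state C15 of compound Q faces C16 and C14 faces C13. That crossing goes over a 15.0 kcal/mol barrier for compound Q. At the transition state the angle between the two ring planes of compound Q comes to 9°; it is about 60° in the form it leaves and about 60° in the form it reaches. On the edge where C15 of compound Q faces C16, the closest contact at the transition state is F11···H16 at 1.95 Å. Each molecule has one located saddle point here, and others may exist. End minus start of compound Q comes to 0.1 kcal/mol, and the two count as level. Compound P passes over a barrier 6.1 kcal/mol lower than that of compound Q. Hold the drawings together again: the fluorinated benzene ring meets a five-membered ring in compound P and a six-membered ring in compound Q, and the far groups differ as well. These are different molecules, so a gap in barrier need not come from the axis alone.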